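On seeing `CC(O)[C:2](=[O:7])O[CH2:9][CH2:4][OH:1]` drawn beside `CC(O)[C:2]1([OH:7])[CH2:9]O1` and `[CH2:4]=[O:1]`, the forecaster thought of a fragmentation in which all reacting atoms would move at once. What the drawn structures require can be read off directly. The hydroxyl hydrogen H1 leaves O1 and ends on the carbonyl oxygen O7. The bond C9-C4 breaks, and C4 departs with O1 as the carbonyl fragment. The bond C9-C2 forms while C9 keeps its bond to the ester oxygen. A ring of three atoms therefore closes in the product that holds the ester oxygen, and a hydroxyl group stands on that ring.

From these structures the forecaster reasoned toward the barrier. It reasoned that closing a three-membered ring should be costly. It argued that the ester carbonyl group would have to be given up for a tetrahedral carbon, and that this should add to the cost. The forecaster judged the hydrogen transfer across the array to be geometrically awkward, because the ester oxygen and C9 would have to bend back toward C2 before any bond is made. The forecaster assumed that the neighbouring secondary hydroxyl group would do nothing to ease the passage. It thought that nothing in the molecule would stabilise separated charge. On the position of the saddle point, the forecaster reasoned that the products should lie above the reactant in energy, and that the transition state would therefore look like the closing ring. From that placement it expected C9-C4 to be stretched a good way beyond a normal single bond. It expected O1-H1 to be largely given up as well, with H1 expected close to O7.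

The calculation can now be taken item by item, geometry first. In the optimised saddle point the reacting atoms form a ring of six atoms. The carbon-carbon bond that has to go starts with C9-C4 measuring 1.53 Å at the reactant end of the path, and the optimised structure shows C9-C4 measuring 2.11 Å at the transition state. For this distance, the forecast of 2.10 Å for C9-C4 was 0.01 Å too short, which counts as a hit. The hydroxyl bond starts with O1-H1 measuring 0.97 Å at the reactant end of the path, and the saddle point has O1-H1 measuring 1.19 Å at the transition state. The forecast of 1.25 Å for O1-H1 was 0.06 Å too long, which counts as a hit. The two bonds being made complete the geometry, with C9-C2 measuring 1.75 Å and O7-H1 measuring 1.21 Å; at the far end of the path the calculation finds C9-C2 measuring 1.47 Å at the product end of the path and O7-H1 measuring 0.98 Å.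

How far each bond has come is a question for bond orders, and a convention is needed: charges are IAO charges and bond orders are Wiberg bond orders in the IAO basis, at B3LYP-D3(BJ)/def2-SVP. For the two bonds being given up, C9-C4 has made 60% of its change in bond order at the transition state, and O1-H1 has made 49% of its change in bond order. For the two being made, C9-C2 has made 54% of its change in bond order, and O7-H1 has made 48% of its change in bond order. The hydrogen can be followed from both of its oxygen partners: at the transition state, O1-H1 and O7-H1 are about equally far along. Over the whole set, the four forming and breaking bonds have made 53% of their change in bond order on average at the transition state. The two carbon-oxygen bonds that only change their order show a C4-O1 bond order of 1.42 and a C2-O7 bond order of 1.32. As to the course of events, along the path the bonds change in one stage. Regarding where the saddle point lies between its two minima, the blind forecast that the transition state would be late does not hold: this is a central transition state.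

The charges on the reacting carbon atoms can be read in pairs. The carbon that changes partners shows C9 with a charge of -0.07 e at the reactant end of the path and C9 with a charge of -0.13 e at the transition state. The departing carbon shows C4 with a charge of -0.03 e at the reactant end of the path and C4 with a charge of 0.08 e at the transition state.

There remain the energies, and their convention comes before them: what follows is electronic energy at ωB97M-V/def2-TZVP on geometries from B3LYP-D3(BJ)/def2-SVP in the gas phase wherever nothing else is named, with each barrier counted from the minimum at the reactant end of the path. The two ends of the path are separated by a reaction energy in electronic energy between the minima at the two ends of the path at ωB97M-V/def2-TZVP//B3LYP-D3(BJ)/def2-SVP in the gas phase that comes to 44.1 kcal/mol. The climb to the six-atom saddle point comes out as a barrier of 76.6 kcal/mol in electronic energy above the minimum at the reactant end of the path at ωB97M-V/def2-TZVP//B3LYP-D3(BJ)/def2-SVP in the gas phase. Against that figure, the blind forecast of 68.0 kcal/mol for the barrier in electronic energy above the minimum at the reactant end of the path at ωB97M-V/def2-TZVP//B3LYP-D3(BJ)/def2-SVP in the gas phase was 8.6 kcal/mol too low.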